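Which number do I give when someone asks for the barrier of this step?

It helps to read the structures before any number, so here is the step as drawn: `COC(=O)[c:7]1nc[cH:2][n:1][n:3]1.CCO[C:9]#[CH:4]>>CCO[c:9]1[c:7](C(=O)OC)nc[cH:2][cH:4]1.[N:1]#[N:3]`. In the six-membered ring of the triazine, C7 carries the ester group and is bonded to N3, while C2 carries a hydrogen and is bonded to N1. N1 and N3 are neighbours in that ring. In the alkyne, C9 carries the ethoxy group, C4 carries a hydrogen, and a triple bond joins the two. The bonds C7-C9 and C2-C4 form, and the bonds C7-N3 and N1-C2 break. N1 and N3 stay bonded to each other and depart as `N#N`. The new ring holds C7, C9, C4 and C2, and the ester group and the ethoxy group now sit on neighbouring ring carbons.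

As drawn, from left to right, this step is a Diels-Alder reaction of a triazine or pyridazine with an alkyne in which dinitrogen leaves in the same kinetic step.

From the saddle point the path followed at this level leads down to the aromatic ring and N2 and passes the bicyclic adduct's geometry without stopping at a minimum.

Two questions are open. How high is the saddle point on this path? And what happens to that height when the geometries stay as they are and the energy comes from another level of theory?

A number needs a convention, so let us fix one: energies are given in electronic energy at ωB97M-V/def2-TZVP//B3LYP-D3(BJ)/def2-SVP in the gas phase, unless something else is named, and a barrier is counted from the separated molecules. On that footing, the step has a barrier of 20.8 kcal/mol in electronic energy above the separated molecules at ωB97M-V/def2-TZVP//B3LYP-D3(BJ)/def2-SVP in the gas phase.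

Now take the second question, and set the levels side by side: on the geometries optimised at B3LYP-D3(BJ)/def2-SVP, the saddle point's and those of the minima on both sides, the barrier in electronic energy above the separated molecules in the gas phase comes to 13.0 kcal/mol at B3LYP-D3(BJ)/def2-SVP, 11.9 kcal/mol at B3LYP-D3(BJ)/6-31G(d), 21.1 kcal/mol at M06-2X/def2-TZVP and 20.8 kcal/mol at ωB97M-V/def2-TZVP. Those four numbers all belong to one and the same saddle point.

Each can also be read against the level on which the geometries were optimised. Starting from that level, in electronic energy in the gas phase, the change from B3LYP-D3(BJ)/def2-SVP to B3LYP-D3(BJ)/6-31G(d)//B3LYP-D3(BJ)/def2-SVP lowers the barrier, counted from the separated molecules, by 1.1 kcal/mol. In the same comparison, in electronic energy in the gas phase, the change from B3LYP-D3(BJ)/def2-SVP to M06-2X/def2-TZVP//B3LYP-D3(BJ)/def2-SVP raises the barrier, counted from the separated molecules, by 8.1 kcal/mol.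

One thing remains: where does the step lead?

The step has a reaction energy in electronic energy between the minima at the two ends of the path at ωB97M-V/def2-TZVP//B3LYP-D3(BJ)/def2-SVP in the gas phase that comes to -104.2 kcal/mol.

The same path shows a reaction energy in electronic energy between the minima at the two ends of the path at B3LYP-D3(BJ)/def2-SVP in the gas phase that comes to -100.4 kcal/mol.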